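`O=c1o[cH:4][cH:5][cH:3][cH:7]1.C1CC1[CH:8]=[CH2:6]`

What has to be made and broken at C7-C6 and C4-C8 in `O=c1o[cH:4][cH:5][cH:3][cH:7]1.C1CC1[CH:8]=[CH2:6]>>O=C1O[C@H:4]2[CH:5]=[CH:3][C@@H:7]1[CH2:6][C@H:8]2C1CC1`?

The step drawn here, read from left to right, is a Diels-Alder reaction of a 2-pyrone with an alkene.

C7-C6 and C4-C8 are the new bonds on the product side, and no bond is gone outright. C6-C8 drops to a single bond. In the pyrone, C7-C3 and C5-C4 each drop to a single bond, and C3-C5 rises to a double bond.

What are the two molecules that meet? The pyrone is a six-membered ring of five carbons and one oxygen, and the carbon next to that oxygen is a carbonyl carbon. The alkene carries a three-membered carbon ring on one of its two double-bonded carbons.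

What sits at the reacting atoms? C4 carries the ring oxygen and one hydrogen, and C7 carries the carbonyl carbon and one hydrogen. C6 is a methylene end. C8 is the alkene carbon with the three-membered ring, and it has one hydrogen.

What is the product? C4 and C7 are bridgeheads, linked by three bridges of two atoms each: the ester oxygen with the carbonyl carbon, C5 with C3, and C8 with C6. It is drawn with a defined configuration at C4, C7 and C8.

One set of geometries, optimised at B3LYP-D3(BJ)/def2-SVP, serves both levels; a reaction energy is the difference between the separate, relaxed molecules of the two sides; the comparison is of electronic energies in the gas phase.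

For this step the calculation gives a reaction energy of -25.5 kcal/mol at B3LYP-D3(BJ)/def2-SVP and of -19.0 kcal/mol at B3LYP-D3(BJ)/def2-TZVP: a shift of +6.5 kcal/mol.

Over 317 counted steps of this class, the same change of level shifts the reaction energy by +7.0 kcal/mol in the median, by +6.2 kcal/mol to +8.4 kcal/mol in eight of ten; this step, one of those counted, lies inside that span.

As to a further step of the class, add 7.0 kcal/mol to the value at B3LYP-D3(BJ)/def2-SVP, and the result estimates that step's reaction energy at B3LYP-D3(BJ)/def2-TZVP; 1.4 kcal/mol is the margin, that span's farthest reach from its median; the margin tells how well the one level can stand in for the other in this class, not how accurate either is.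

For this step the rule yields -25.5 kcal/mol plus 7.0 kcal/mol, that is -18.5 kcal/mol; the value computed at B3LYP-D3(BJ)/def2-TZVP is -19.0 kcal/mol; the difference, 0.5 kcal/mol, is inside the margin. With the geometries unchanged, a better level, ωB97M-V/def2-TZVP, gives this step a reaction energy of -30.5 kcal/mol.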